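Let us begin with what the board shows: `CC[N+:4](=[CH2:1])[O-:3].COC(OC)[C:7]#[CH:9]>>CC[N:4]1[CH2:1][C:7](C(OC)OC)=[CH:9][O:3]1`. The nitrone `[CH2:1]=[N+:4]([O-:3])CC` carries an ethyl group on N4, two hydrogens on C1 and a formally negative oxygen, O3, on N4. The alkyne `[CH:9]#[C:7]C(OC)OC` has a hydrogen on C9 and a dimethoxymethyl group on C7. Our second alkyne, `[CH:9]#[C:7]c1cccc(OC)c1`, keeps that hydrogen on C9 and has a 3-methoxyphenyl group on C7 in its place. The nitrone stays the same in both reactions. C1 joins C7 and O3 joins C9, so two bonds form and a five-membered ring closes, with a double bond between C7 and C9 as drawn, while C1-N4 drops from a double to a single bond. The one thing we change sits directly on C7, an atom that gains a bond, and one bond away from C9, an atom that also gains one.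

From these structures the forecaster reasoned that the difference must be electronic. It reasoned that the aromatic ring on the alkyne would stay conjugated with the forming system. That conjugation should stabilize the transition state more than the starting alkyne. The forecaster thought that the dimethoxymethyl group could not conjugate with the alkyne and would only pull electron density through its two oxygens. The forecaster judged that pull to be a weaker effect than full conjugation. The forecaster expected the 3-methoxyphenyl member to have the lower barrier and guessed a figure for the gap.

Now for the energies: unless something else is named, an energy here is an electronic energy at ωB97M-V/def2-TZVP on geometries from B3LYP-D3(BJ)/def2-SVP in the gas phase and a barrier is counted from the separated molecules. The blind forecast that the 3-methoxyphenyl member would have the lower barrier does not hold: the barrier in electronic energy above the separated molecules at ωB97M-V/def2-TZVP//B3LYP-D3(BJ)/def2-SVP in the gas phase for the 3-methoxyphenyl member, 14.1 kcal/mol, is higher than that for the dimethoxymethyl member, 10.7 kcal/mol. On the gap itself, the blind forecast of 2.0 kcal/mol for the gap by which the 3-methoxyphenyl member would lie below the other, both barriers taken in electronic energy above the separated molecules at ωB97M-V/def2-TZVP//B3LYP-D3(BJ)/def2-SVP in the gas phase, came out 5.4 kcal/mol too large. In the calculation, the barrier in electronic energy above the separated molecules at ωB97M-V/def2-TZVP//B3LYP-D3(BJ)/def2-SVP in the gas phase of the 3-methoxyphenyl member lies 3.4 kcal/mol above that of the dimethoxymethyl member.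

Now we look at each transition state. The changed group stands on C7. We ask about C1-C7 now. C1-C7 at the transition state of the dimethoxymethyl member, 2.18 Å, is shorter than that bond at the transition state of the 3-methoxyphenyl member, 2.23 Å. The other forming bond, O3-C9, ends on C9, the neighbour of C7. O3-C9 at the transition state of the 3-methoxyphenyl member, 2.00 Å, is shorter than that bond at the transition state of the dimethoxymethyl member, 2.09 Å.

We next set each member's two forming bonds against each other, and for that we need a measure of bonding. Bond orders are Wiberg bond orders in the IAO basis and charges are IAO charges, at B3LYP-D3(BJ)/def2-SVP. At the transition state of the dimethoxymethyl member, C1-C7 and O3-C9 are about equally far along; at the transition state of the 3-methoxyphenyl member, O3-C9 and C1-C7 are about equally far along. Along the path as a whole, the transition state is early in both members. We also look at the four atoms that gain bonds, C1, O3, C7 and C9. The two members are about the same in the charge on C1, the charge on O3, the charge on C7 and the charge on C9, all at the transition state.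

At the end of the step stand the two rings, `CCN1CC(C(OC)OC)=CO1` and `CCN1CC(c2cccc(OC)c2)=CO1`. The reaction energy in electronic energy between the separate, relaxed molecules of the two sides at ωB97M-V/def2-TZVP//B3LYP-D3(BJ)/def2-SVP in the gas phase for the dimethoxymethyl member, -52.2 kcal/mol, is lower than that for the 3-methoxyphenyl member, -49.3 kcal/mol. Beside the two barriers we began with we write down another pair, where the barrier in electronic energy above the separated molecules at B3LYP-D3(BJ)/def2-SVP in the gas phase for the 3-methoxyphenyl member, 9.5 kcal/mol, is higher than that for the dimethoxymethyl member, 4.8 kcal/mol.

And the O3-C9 distance at the transition state: does it go along with the barrier?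

In this pair the lower barrier in electronic energy above the separated molecules at ωB97M-V/def2-TZVP//B3LYP-D3(BJ)/def2-SVP in the gas phase goes with the longer O3-C9 distance at the transition state.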